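I start with what is drawn: `C[N-:6][N+:1]#[C:7]c1ccccc1.CS[C:3]#[C:2]C>>CS[c:3]1[n:6](C)[n:1][c:7](-c2ccccc2)[c:2]1C`. C7 carries a phenyl group and is bonded to N1. N6 carries a methyl group. On the alkyne, C3 carries the methylthio group and C2 carries a methyl group. Two bonds form: C7-C2 and N6-C3. The product holds a five-membered ring. As drawn, from left to right, this step is a 1,3-dipolar cycloaddition of a nitrile imine to an alkyne.

How high is the barrier? I take the forecast first. The forecaster reasoned that sulfur would act as a pi donor toward the alkyne. It reasoned that C2 would then be the nucleophilic end and C7 the electrophilic end of the dipole. That match of polarities should keep the barrier down. The forecaster also expected a cost from the groups on both alkyne ends. The phenyl group and the methyl group of the dipole should hinder the approach too. The alkyne should pay again for bending its substituents out of line.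

And the reaction energy? The forecaster thought the dipole would be a high-energy species. It reasoned that a triple bond would give way to two single bonds plus a ring double bond. It expected the ring to add stabilization of its own. The reaction energy should be strongly negative.

Now I need an energy. Unless something else is named, barriers are counted from the complex of the two partners and given in electronic energy, in the gas phase, at ωB97M-V/def2-TZVP//B3LYP-D3(BJ)/def2-SVP. I commit to the first value: the calculation gives a 10.9 kcal/mol barrier in electronic energy above the complex of the two partners at ωB97M-V/def2-TZVP//B3LYP-D3(BJ)/def2-SVP in the gas phase. The blind forecast of 14.0 kcal/mol for the barrier in electronic energy above the complex of the two partners at ωB97M-V/def2-TZVP//B3LYP-D3(BJ)/def2-SVP in the gas phase turned out 3.1 kcal/mol too high.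

I change the kind of energy one term at a time. Zero-point energy first: I get an 11.2 kcal/mol barrier in electronic energy with zero-point energy above the complex of the two partners at ωB97M-V/def2-TZVP//B3LYP-D3(BJ)/def2-SVP in the gas phase. Enthalpy next: I write down a 10.0 kcal/mol barrier in enthalpy above the complex of the two partners at ωB97M-V/def2-TZVP//B3LYP-D3(BJ)/def2-SVP in the gas phase. Free energy comes after that, and the calculation has a 15.6 kcal/mol barrier in free energy (harmonic, 1 atm) above the complex of the two partners at ωB97M-V/def2-TZVP//B3LYP-D3(BJ)/def2-SVP in the gas phase. For the other standard state I note a 15.6 kcal/mol barrier in free energy (harmonic, 1 M) above the complex of the two partners at ωB97M-V/def2-TZVP//B3LYP-D3(BJ)/def2-SVP in the gas phase.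

The treatment of low modes after Grimme gives each vibration an entropy between that of a harmonic oscillator and that of a free rotor, and the softer the vibration, the closer to the rotor, while zero-point energy and enthalpy stay harmonic. With that treatment I get a 13.4 kcal/mol barrier in free energy (low modes after Grimme, 1 atm) above the complex of the two partners at ωB97M-V/def2-TZVP//B3LYP-D3(BJ)/def2-SVP in the gas phase. For the other standard state I have a 13.4 kcal/mol barrier in free energy (low modes after Grimme, 1 M) above the complex of the two partners at ωB97M-V/def2-TZVP//B3LYP-D3(BJ)/def2-SVP in the gas phase.

Now I hold the structures fixed and swap the level. One set of structures, the saddle point and the minima on both sides as optimised at B3LYP-D3(BJ)/def2-SVP, gives a barrier in electronic energy above the complex of the two partners in the gas phase of 9.1 kcal/mol at B3LYP-D3(BJ)/def2-SVP, 9.1 kcal/mol at PBE0-D3(BJ)/def2-TZVP, 11.5 kcal/mol at ωB97X-D/6-311+G(d,p), 11.3 kcal/mol at ωB97X-D/def2-SVP and 10.9 kcal/mol at ωB97M-V/def2-TZVP. I take each shift against the geometry's own level. From B3LYP-D3(BJ)/def2-SVP to PBE0-D3(BJ)/def2-TZVP//B3LYP-D3(BJ)/def2-SVP the barrier, counted from the complex of the two partners, moves by 0.0 kcal/mol: the two values count as about the same; both barriers are in electronic energy in the gas phase. I go on to the next one. With B3LYP-D3(BJ)/def2-SVP as the reference, ωB97X-D/6-311+G(d,p)//B3LYP-D3(BJ)/def2-SVP gives a barrier, counted from the complex of the two partners, that is 2.4 kcal/mol higher, in electronic energy in the gas phase. One shift remains. With B3LYP-D3(BJ)/def2-SVP as the reference, ωB97X-D/def2-SVP//B3LYP-D3(BJ)/def2-SVP gives a barrier, counted from the complex of the two partners, that is 2.2 kcal/mol higher, in electronic energy in the gas phase.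

Where does the step lead? I first note a reaction energy that comes to -104.7 kcal/mol in electronic energy between the minima at the two ends of the path at B3LYP-D3(BJ)/def2-SVP in the gas phase. The path ends with a reaction energy that comes to -108.2 kcal/mol in electronic energy between the minima at the two ends of the path at ωB97M-V/def2-TZVP//B3LYP-D3(BJ)/def2-SVP in the gas phase. The blind forecast of -72.0 kcal/mol for the reaction energy in electronic energy between the minima at the two ends of the path at ωB97M-V/def2-TZVP//B3LYP-D3(BJ)/def2-SVP in the gas phase turned out 36.2 kcal/mol too high.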